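What can be read off the drawing before any number is asked for? The reactant `Clc1ccccc1[C:5](=[CH2:3])/[CH:6]=[CH:2]\[CH3:9]` carries an ortho-chlorophenyl ring on C5. C5 is doubly bonded to the terminal methylene carbon C3 and singly bonded to C6. C6 is doubly bonded to C2, and C2 bears the methyl carbon C9, which holds H9. In the product `Clc1ccccc1/[C:5]([CH3:3])=[CH:6]/[CH:2]=[CH2:9]` the same ring still sits on C5, but C3 has become a methyl carbon and C9 a terminal methylene.

Which bonds must change to get from one drawing to the other? H9-C9 breaks and H9-C3 forms. C9-C2 rises to a double bond and C6-C5 rises to a double bond. C2-C6 drops to a single bond and C5-C3 drops to a single bond. One hydrogen travels from one end of a chain of five carbons to the other end, and the double bonds shift along with it.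

What would one expect from that alone? The forecaster reasoned that the hydrogen would migrate through a cyclic arrangement with no intermediate, so that the path should run in a single stage. It thought that the old bond to hydrogen would be partly broken while the new one would be partly made, so that neither change should lead the other. The forecaster judged that the two sides of the reaction should lie close in energy, and it concluded that the transition state would be central. The forecaster argued that the hydrogen would have to cross a long gap between its two carbons, and it expected the aryl group on C5 to ease the climb only slightly.

Two conventions have to be fixed before the path is walked. On energies: unless something else is named, an energy here is an electronic energy at B3LYP-D3(BJ)/def2-SVP in the gas phase, and a barrier is counted from the minimum at the reactant end of the path. On bonding: by bond order is meant the Wiberg bond order in the IAO basis.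

Where do the hydrogen and its two carbons stand near the reactant end of the path? In the calculation, 3% into the stretch of the path in which the bonds change, the electronic energy at B3LYP-D3(BJ)/def2-SVP in the gas phase stands at 12.9 kcal/mol above the minimum at the reactant end of the path; H9-C3 is 2.02 Å long (bond order 0.05), H9-C9 is 1.11 Å long (0.90).

How high is the top of the path? The computed profile passes over a 31.7 kcal/mol barrier in electronic energy above the minimum at the reactant end of the path at B3LYP-D3(BJ)/def2-SVP in the gas phase. A single-point energy on the same geometries gives a 36.0 kcal/mol barrier in electronic energy above the minimum at the reactant end of the path at ωB97M-V/def2-TZVP//B3LYP-D3(BJ)/def2-SVP in the gas phase. On the height of the climb, the blind forecast of 36.0 kcal/mol for the barrier in electronic energy above the minimum at the reactant end of the path at B3LYP-D3(BJ)/def2-SVP in the gas phase came out 4.3 kcal/mol too high.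

Where along the bond changes does that top lie? The transition state lies at 50% of the stretch of the path in which the bonds change. The blind forecast that the transition state would be central holds: judged by how far the bond changes have come, the transition state is central.

What is there to look at beyond the top? The same two distances from H9, now on the product side: 73% into the stretch of the path in which the bonds change, the electronic energy at B3LYP-D3(BJ)/def2-SVP in the gas phase stands at 21.7 kcal/mol above the minimum at the reactant end of the path; H9-C3 is 1.14 Å long (bond order 0.80), H9-C9 is 1.76 Å long (0.13).

Does the path show anything other than one sweep of bond changes? Regarding its shape, the blind forecast that the path would run in one stage holds: along the path the bonds change in one stage.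

One question remains, which of the two bonds to H9 moves ahead of the other. H9-C9 reaches half of its change at 49% of the stretch of the path in which the bonds change, and H9-C3 reaches half of its change at 51% of that stretch. As to the sequence, the blind forecast that the two bonds would change together along the path is left without a verdict here.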